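The forecaster could see the structures of the two molecules, the bonds that change, the level, the medium and the question put to it. It could see no number of the calculation, neither an energy nor a distance. The reaction as drawn is `CO[c:10]1[cH:4][cH:9][cH:5]c(=O)[o:8]1.CC(=O)[C:6]#[CH:2]>>CO[C@@:10]12[CH:4]=[CH:9][C@@H:5](C(=O)[O:8]1)[CH:2]=[C:6]2C(C)=O`. As drawn, from left to right, this step is a Diels-Alder reaction of a 2-pyrone with an alkyne. Partner A is `CO[c:10]1[cH:4][cH:9][cH:5]c(=O)[o:8]1`, which bears C4, C5, O8, C9 and C10, and partner B is `[CH:2]#[C:6]C(C)=O`, which bears C2 and C6.

Read from the drawing, partner A is a six-membered ring that contains O8. A methoxy group stands on C10, which is also joined to O8 and C4. C5 is joined to C9 and to the ring carbonyl carbon, and that carbon closes the ring through O8. Partner B carries an acetyl group on C6, and C2 is the terminal carbon of its triple bond. Two bonds form, C5-C2 and C10-C6, so C5 and C10 become the bridgehead carbons of a bicyclic product. The ring carbonyl and O8 form one bridge between them. In the drawn product C4 and C9 share a double bond, C2 and C6 share another, and C10 keeps its methoxy group.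

The forecaster reasoned that the methoxy group would push electron density along the ring toward C5. It expected C5 to be the most nucleophilic site of partner A. The forecaster reasoned that the acetyl group would polarize the triple bond and make C2 the most electrophilic site. The push and pull should concentrate on that pairing, and the forecaster expected a clearly uneven transition state. C5-C2 was expected to stand closer to its final length. C10-C6 was expected to trail it because that bond would join two substituted carbons with a weaker orbital match. The forecaster guessed a definite length for each of the two. The forecaster argued that the delocalization of the ring would have to be given up and that the alkyne would have to bend. These costs should keep the barrier above that of a simple activated diene. The donor-acceptor match and the cyclic shape of the diene should bring it down again. The forecaster judged the barrier from these opposing effects, counted from the weakly bound complex of the partners. The forecaster concluded that the forming bonds and a partly rehybridized ring would put the transition state at the centre of the path.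

The calculation locates the saddle point, which has a single imaginary frequency of 372i cm-1. Along the path the bonds change in one stage. The optimised structure has C5-C2 measuring 1.87 Å at the transition state. The forecast of 2.15 Å for C5-C2 is 0.28 Å longer than the calculated value. It also has C10-C6 measuring 2.75 Å. The forecast of 2.55 Å for C10-C6 is 0.20 Å shorter than the calculated value. The path ends with C5-C2 measuring 1.51 Å at the product end of the path and C10-C6 measuring 1.55 Å.

The next question is the height of the barrier, and here unless something else is named, an energy here is an enthalpy at ωB97M-V/def2-TZVP on geometries from B3LYP-D3(BJ)/def2-SVP in the gas phase, and a barrier is counted from the complex of the two partners. Keeping the structures of the saddle point and of the minima on both sides as B3LYP-D3(BJ)/def2-SVP gave them, the barrier in enthalpy above the complex of the two partners in the gas phase is 19.0 kcal/mol at B3LYP-D3(BJ)/def2-SVP, 22.5 kcal/mol at M06-2X/6-311+G(d,p), 21.5 kcal/mol at M06-2X/6-31G(d), 23.4 kcal/mol at ωB97X-D/def2-TZVP and 23.2 kcal/mol at ωB97M-V/def2-TZVP. The blind forecast of 22.0 kcal/mol for the barrier in enthalpy above the complex of the two partners at ωB97M-V/def2-TZVP//B3LYP-D3(BJ)/def2-SVP in the gas phase lies 1.2 kcal/mol under the calculated value and counts as a hit. For the whole step the calculation reports a -27.8 kcal/mol reaction energy in enthalpy between the minima at the two ends of the path at ωB97M-V/def2-TZVP//B3LYP-D3(BJ)/def2-SVP in the gas phase.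

Among the frontier orbitals of the two partners, the gap from the HOMO of partner A to the LUMO of partner B at B3LYP-D3(BJ)/def2-SVP, 4.3 eV, is smaller than the gap from the HOMO of partner B to the LUMO of partner A at B3LYP-D3(BJ)/def2-SVP, 6.0 eV. Charges are IAO charges and bond orders are Wiberg bond orders in the IAO basis, at B3LYP-D3(BJ)/def2-SVP. Charge moves between the partners: partner A has given up 0.29 e of charge at the transition state.

How far have the bonds come? The new bonds stand at C5-C2 with a bond order of 0.54 at the transition state and C10-C6 with a bond order of 0.11. The ring of partner A holds C9-C4 with a bond order of 1.51, C4-C10 with a bond order of 1.27 and C5-C9 with a bond order of 1.23. In the imaginary mode, of the stretching of the two forming bonds in the imaginary mode, C5-C2 makes up 91%. C5-C2 has made 54% of its change in bond order at the transition state, and C10-C6 has made 12% of its change in bond order. On average the two forming bonds stand at 33% of their change in bond order. The blind forecast that the transition state would be central does not hold: this is an early transition state.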